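In `Cc1cccc(c1)C[N:6]1C(=O)C(=CC[CH2:7]1)CCC(=O)NO.c12C([N:9](C(=O)c2cccc1)[O:8])=O>>ONC(CCC1=CC[CH:7][N:6](C1=O)Cc1cccc(C)c1)=O.c1c2c(ccc1)C([N:9]([OH:8])C2=O)=O`, the bond C7-H7 breaks and the new bond H7-O8 forms. This is a hydrogen atom transfer to the phthalimide N-oxyl radical. The substrate holds a six-membered ring that contains an amide carbonyl group and a carbon-carbon double bond; the double bond bears a chain that finishes in a hydroxamic acid group. C7 is a ring methylene carbon with two hydrogens, H7 among them, and it is bonded to the ring nitrogen N6. Besides C7, N6 bears the ring carbonyl group and a benzyl group with a methyl substituent. In the phthalimide oxyl, the radical oxygen O8 is bonded to N9, and N9 stands between two carbonyl groups. In one product C7 carries the unpaired electron, next to N6; in the other, O8 bears the former H7.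

Several questions open here. How far does H7 stand from C7 and from O8 at the saddle point? Do N6-C7 and N9-O8, drawn as single bonds on both sides, change length between the pictures? What is the barrier, and where does the step finish?

On the reactant side the calculation returns a C7-H7 separation of 1.09 Å at the reactant end of the path, and on the product side H7-O8 measuring 0.98 Å at the path's end. The optimised transition state has lengths of 1.27 Å for H7-O8 and 1.28 Å for C7-H7. At the carbon, the bond to the ring nitrogen shows N6-C7 of length 1.46 Å at the start of the path, N6-C7 measuring 1.41 Å in the transition structure and N6-C7 measuring 1.38 Å at the path's end. On the oxyl side, the bond between nitrogen and oxygen shows N9-O8 at 1.25 Å at the reactant end, N9-O8 measuring 1.32 Å in the transition state and N9-O8 measuring 1.36 Å at the path's product end.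

Now the energies. For these, gas-phase electronic energy is meant, measured from the partners' complex. Behind both geometries and energies stands OrbMol v2 (a neural network potential). The potential imitates ωB97M-V/def2-TZVPD. A small network taught on similar steps at the potential's target DFT level corrected the electronic energies. What does it cost to take H7 from C7 to O8? The computed answer is a 22.4 kcal/mol barrier. The balance of the step is a 9.5 kcal/mol reaction energy from start to end of the path, the products lying together as one complex. The barrier is counted from a single conformer and arrangement of the partners, and a lower one may exist. Electronic energies hold no zero-point energy, while a hydrogen moves in this step.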